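`F/[CH:9]=[CH:7]/[CH:5]=[CH2:2].C1COC([CH:4]=[O:3])O1`

Fluorine sits on C9, one end of a four-carbon chain with two double bonds, and the other end, C2, is a methylene end. The partner is an aldehyde: C4 carries the carbonyl oxygen O3 and a five-membered ring holding two oxygen atoms. The reaction as drawn is `F/[CH:9]=[CH:7]/[CH:5]=[CH2:2].C1COC([CH:4]=[O:3])O1>>F[C@@H:9]1[CH:7]=[CH:5][CH2:2][C@H:4](C2OCCO2)[O:3]1`.

What kind of step is this? The step drawn here, read from left to right, is a hetero-Diels-Alder reaction of a diene with a heterodienophile.

Which bonds change? C2-C4 forms and C9-O3 forms. C4-O3, C2-C5 and C7-C9 each drop to a single bond, and C5-C7 rises to a double bond. The product holds a six-membered ring.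

What would one expect from these structures? The forecaster reasoned that an unactivated aldehyde is a mediocre partner for the diene. It reasoned that the ring on C4 neither pulls nor pushes strongly. The forecaster thought that fluorine on C9 would enrich its end of the diene only weakly. The forecaster judged the pairing only modestly favourable.

The forecaster reasoned that trading three double bonds for two new single bonds and one double bond should release energy. It argued that sacrificing the strong carbonyl double bond should make the release smaller than in an all-carbon case. The forecaster thought that fluorine and the ring oxygen on one carbon should win some stabilisation back.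

What counts as the barrier? The level is ωB97M-V/def2-TZVP//B3LYP-D3(BJ)/def2-SVP in the gas phase, the energies are given in electronic energy and a barrier is counted from the separated molecules, unless something else is named. The endo transition state, with its ring of six reacting atoms, comes with a barrier of 16.1 kcal/mol at ωB97M-V/def2-TZVP//B3LYP-D3(BJ)/def2-SVP in the gas phase, in electronic energy, above the separated molecules. The blind forecast of 28.0 kcal/mol for the barrier in electronic energy above the separated molecules at ωB97M-V/def2-TZVP//B3LYP-D3(BJ)/def2-SVP in the gas phase was 11.9 kcal/mol too high.

Does that number stay put when the functional and basis change? With the saddle point and the minima on both sides kept as optimised at B3LYP-D3(BJ)/def2-SVP, the barrier in electronic energy above the separated molecules in the gas phase comes to 10.0 kcal/mol at B3LYP-D3(BJ)/def2-SVP, 14.5 kcal/mol at M06-2X/6-311+G(d,p), 16.0 kcal/mol at M06-2X/def2-TZVP, 12.2 kcal/mol at PBE0-D3(BJ)/def2-TZVP and 16.1 kcal/mol at ωB97M-V/def2-TZVP.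

Each of these can be set beside the energy from the geometry's own level. Set against B3LYP-D3(BJ)/def2-SVP, M06-2X/6-311+G(d,p)//B3LYP-D3(BJ)/def2-SVP raises the barrier, counted from the separated molecules, by 4.5 kcal/mol; both barriers are in electronic energy in the gas phase. Likewise, set against B3LYP-D3(BJ)/def2-SVP, M06-2X/def2-TZVP//B3LYP-D3(BJ)/def2-SVP raises the barrier, counted from the separated molecules, by 6.0 kcal/mol; both barriers are in electronic energy in the gas phase. Set against B3LYP-D3(BJ)/def2-SVP, PBE0-D3(BJ)/def2-TZVP//B3LYP-D3(BJ)/def2-SVP raises the barrier, counted from the separated molecules, by 2.2 kcal/mol; both barriers are in electronic energy in the gas phase.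

Where does the step lead? The step has a reaction energy of -38.6 kcal/mol at ωB97M-V/def2-TZVP//B3LYP-D3(BJ)/def2-SVP in the gas phase, in electronic energy, between the separate, relaxed molecules of the two sides. The blind forecast of -20.0 kcal/mol for the reaction energy in electronic energy between the separate, relaxed molecules of the two sides at ωB97M-V/def2-TZVP//B3LYP-D3(BJ)/def2-SVP in the gas phase was 18.6 kcal/mol too high. The path has a reaction energy of -36.8 kcal/mol at ωB97M-V/def2-TZVP//B3LYP-D3(BJ)/def2-SVP in the gas phase, in electronic energy, between the minima at the two ends of the path. The path also has a reaction energy of -35.3 kcal/mol at B3LYP-D3(BJ)/def2-SVP in the gas phase, in electronic energy, between the minima at the two ends of the path.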